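Notes for later, starting with the two molecules. In the alcohol `C[CH2:5][OH:3]`, C5 carries a methyl group, the hydroxyl oxygen O3 and the hydrogen H5, and H3 sits on O3. In the other partner, `COC(=O)CC[C:7](C)=[O:6]`, C7 is the carbonyl carbon, double-bonded to O6. C7 also carries a methyl group and a chain of two methylene groups, and that chain ends in a methyl ester group. The ester group is two methylene groups away from C7 and has no labelled atom in it.

The step as drawn: `C[CH2:5][OH:3].COC(=O)CC[C:7](C)=[O:6]>>C[CH:5]=[O:3].COC(=O)CC[C@@H:7](C)[OH:6]`

As drawn, from left to right, this step is an uncatalysed transfer of two hydrogens from an alcohol to a carbonyl group.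

Reading the labels: H5 leaves C5 and ends on C7, and H3 leaves O3 and ends on O6. So two bonds form, H5-C7 and H3-O6, and two break, H5-C5 and O3-H3. In the drawing, C5-O3 rises to a double bond and C7-O6 drops to a single bond. C7 ends up with four different groups on it, and the product is drawn with one configuration at that carbon.

The saddle point and the minima on both sides were optimised at B3LYP-D3(BJ)/def2-SVP in the gas phase. Every other level here is a single point on those structures. What is open? How high is this saddle point above the separated molecules? How far does that number differ from one level to another? And what separates the two sides of the equation at each level?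

For the energies, unless the sentence names something else, read every energy as electronic energy at B3LYP-D3(BJ)/def2-SVP in the gas phase and every barrier as measured from the separated molecules.

Differences come before heights in these notes. Begin with the level that keeps the basis set of the geometry's level: going from B3LYP-D3(BJ)/def2-SVP to B3LYP/def2-SVP//B3LYP-D3(BJ)/def2-SVP, in electronic energy in the gas phase, raises the barrier, counted from the separated molecules, by 7.8 kcal/mol. Now another functional with another basis set: going from B3LYP-D3(BJ)/def2-SVP to M06-2X/6-311+G(d,p)//B3LYP-D3(BJ)/def2-SVP, in electronic energy in the gas phase, raises the barrier, counted from the separated molecules, by 8.0 kcal/mol. Then a third name, with a basis set of its own: going from B3LYP-D3(BJ)/def2-SVP to ωB97M-V/def2-TZVP//B3LYP-D3(BJ)/def2-SVP, in electronic energy in the gas phase, raises the barrier, counted from the separated molecules, by 9.5 kcal/mol. The last single point shares its basis set with the second one: going from B3LYP-D3(BJ)/def2-SVP to ωB97X-D/6-311+G(d,p)//B3LYP-D3(BJ)/def2-SVP, in electronic energy in the gas phase, raises the barrier, counted from the separated molecules, by 7.6 kcal/mol.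

Now the heights themselves, in that same order of levels, with the geometry's own level at the head. Keeping the structures of the saddle point and of the minima on both sides as B3LYP-D3(BJ)/def2-SVP gave them, the barrier in electronic energy above the separated molecules in the gas phase is 22.1 kcal/mol at B3LYP-D3(BJ)/def2-SVP, 29.9 kcal/mol at B3LYP/def2-SVP, 30.1 kcal/mol at M06-2X/6-311+G(d,p), 31.6 kcal/mol at ωB97M-V/def2-TZVP and 29.7 kcal/mol at ωB97X-D/6-311+G(d,p).

Now the two sides of the equation, with the geometry's own level again at the head. The calculation has a reaction energy of 1.9 kcal/mol between the separate, relaxed molecules of the two sides, in electronic energy at B3LYP-D3(BJ)/def2-SVP in the gas phase. In the order used above, the list goes on with a reaction energy of 2.6 kcal/mol between the separate, relaxed molecules of the two sides, in electronic energy at B3LYP/def2-SVP//B3LYP-D3(BJ)/def2-SVP in the gas phase. Next comes a reaction energy of 3.2 kcal/mol between the separate, relaxed molecules of the two sides, in electronic energy at M06-2X/6-311+G(d,p)//B3LYP-D3(BJ)/def2-SVP in the gas phase. Then stands a reaction energy of 3.1 kcal/mol between the separate, relaxed molecules of the two sides, in electronic energy at ωB97M-V/def2-TZVP//B3LYP-D3(BJ)/def2-SVP in the gas phase. The list closes with a reaction energy of 3.4 kcal/mol between the separate, relaxed molecules of the two sides, in electronic energy at ωB97X-D/6-311+G(d,p)//B3LYP-D3(BJ)/def2-SVP in the gas phase.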